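Which bonds does `C[N+:4](=[CH2:1])[N-:8]C(=O)C(F)(F)F.CS(=O)(=O)/[CH:5]=[CH:6]/C>>CS(=O)(=O)[C@@H:5]1[CH2:1][N:4](C)[N:8](C(=O)C(F)(F)F)[C@H:6]1C` make and break, and what margin belongs on its barrier?

Two new bonds are needed, and we can take them patiently from the labels: C1-C5 forms and N8-C6 forms. Neither of the other two changes is a full break: C1-N4 drops to a single bond, and C5-C6 drops to a single bond. As drawn, from left to right, this step is a 1,3-dipolar cycloaddition of an azomethine imine to an alkene.

Now look at what sits at each reacting atom. The first molecule has a chain of three atoms, C1, N4 and N8. C1 is a methylene end, joined by a double bond to N4. N4 bears a formal positive charge and a methyl group, and a single bond joins it to N8. N8 bears a formal negative charge and a carbonyl group, whose carbon carries a trifluoromethyl group. In the second molecule, C5 and C6 share the double bond, and each carries one hydrogen. C5 bears the methylsulfonyl group and C6 bears a methyl group, and these two groups are drawn trans across the double bond. In the product, C1, N4, N8, C6 and C5 make up a five-membered ring, and neither nitrogen carries a formal charge. C5 and C6 are both drawn with a defined configuration.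

Every structure stays as optimised in the gas phase; a solvent model changes the energy alone; the level is B3LYP-D3(BJ)/def2-SVP throughout, and the kind of energy is electronic; every barrier is taken from the separated molecules. The transition state computed for this step is the exo one; the endo one lies lower in energy. This step has a barrier of 2.7 kcal/mol in a conductor-like polarizable continuum model of acetonitrile and one of 2.1 kcal/mol in the SMD (solvation model based on density) continuum model of acetonitrile, a shift of -0.6 kcal/mol with the change of model. Across the 247 steps counted in this class, the shifts centre on a median of -0.7 kcal/mol, with eight of ten inside -1.2 kcal/mol to -0.4 kcal/mol; this step is one of the counted; it lies within that span. For a further step that belongs to this class, its barrier in the conductor-like model of acetonitrile less 0.7 kcal/mol stands for the one in the SMD model of acetonitrile; the margin that goes with the estimate is 0.5 kcal/mol (so far does the span reach from its median); no error of a continuum model is in that margin, only the spread of the shift; at 0.5 kcal/mol the margin is over half of the median's 0.7 kcal/mol: the rule says which way the barrier shifts rather than how far. Worked through for this step, 2.7 kcal/mol less 0.7 kcal/mol equals 2.0 kcal/mol; the calculation in the SMD model of acetonitrile gives 2.1 kcal/mol; the gap, 0.1 kcal/mol, lies inside the margin; the barrier in the conductor-like model of acetonitrile, left as it is, lies 0.6 kcal/mol from the value computed in the SMD model of acetonitrile. On the same geometries the more reliable ωB97M-V/def2-TZVP puts this step's gas-phase barrier 7.9 kcal/mol higher than B3LYP-D3(BJ)/def2-SVP does.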